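On seeing `Fc1cccc([C:6]#[N+:8][S-:9])c1.CC(C)(C)[C:1]#[CH:4]>>CC(C)(C)[c:1]1[s:9][n:8][c:6](-c2cccc(F)c2)[cH:4]1`, the forecaster thought that both new bonds would be made in a single transition state. The step drawn here, read from left to right, is a 1,3-dipolar cycloaddition of a nitrile sulfide to an alkyne. Partner A is `Fc1cccc([C:6]#[N+:8][S-:9])c1`, which bears C6, N8 and S9, and partner B is `[CH:4]#[C:1]C(C)(C)C`, which bears C1 and C4. In partner A, C6 carries the meta-fluorophenyl group and a triple bond to N8. N8 bears the formal positive charge, and S9 at the end of the chain bears the formal negative charge. The chain of C6, N8 and S9 is straight as drawn, with N8 in the middle. In partner B, C1 carries the tert-butyl group, C4 carries the hydrogen, and a triple bond joins the two. Each end of the chain meets one carbon of that triple bond. The product is drawn with a five-membered ring. Its members are C1, C4, C6, N8 and S9, and its two new bonds are C6-C4 and S9-C1. The links C6-N8 and C4-C1 remain in the ring. The tert-butyl group stays on C1, next to S9, and the meta-fluorophenyl group stays on C6, next to N8.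

The forecaster assumed that the dipole would be electrophilic at C6. The forecaster judged that the meta-fluorophenyl group would sharpen that electrophilicity a little; it expected this to favour an early contact between C6 and C4. Sulfur was thought to be a large atom with long bonds. The forecaster reasoned that the tert-butyl group on C1 would keep the S9-C1 contact open. The C6-C4 distance should therefore be the shorter of the two at the transition state, and the S9-C1 distance should be clearly longer. The forecaster judged the nitrile sulfide a reactive, short-lived dipole, and it judged the unactivated alkyne only a moderate reaction partner. The forecaster inferred a figure for the barrier from that pairing. The forecaster concluded that the transition state should be early. The forming bonds should still be long at that point, and the reactants should be only slightly bent. Little of the stabilisation of the product should have developed by then.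

The calculation locates a saddle point with a single imaginary frequency of 349i cm-1, and the path has a single stage. The optimised structure has a C6-C4 distance of 2.25 Å at the transition state. The forecast of 2.25 Å for C6-C4 came out exactly right, which counts as a hit. At the sulfur end, the structure has an S9-C1 distance of 2.94 Å. The forecast of 2.60 Å for S9-C1 came out 0.34 Å too short. For comparison, the finished ring carries a C6-C4 distance of 1.44 Å at the product end of the path and an S9-C1 distance of 1.74 Å.

The next question is how far the bonding has moved. The bond orders are of Wiberg's kind, in the IAO basis and the charges are IAO charges, at B3LYP-D3(BJ)/def2-SVP. The forming bonds show a bond order of 0.25 for C6-C4 at the transition state and a bond order of 0.18 for S9-C1. The two old multiple bonds stand at a bond order of 2.15 for C6-N8 and a bond order of 2.62 for C4-C1. In the same structure, C6-C4 has covered 20% of the way to its product bond order, and S9-C1 has covered 15% of the way to its product bond order. The pair of forming bonds has a synchronicity of 0.86 at the transition state. C6-C4 makes up 80% of the stretching of the two forming bonds in the imaginary mode, and S9-C1 makes up 20% of the stretching of the two forming bonds in the imaginary mode. On average the two forming bonds stand at 18% of their change in bond order at the transition state. As for where the saddle point lies, the blind forecast that the transition state would be early holds: the saddle point is early.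

The energetic account starts from the two partners. The level is ωB97M-V/def2-TZVP//B3LYP-D3(BJ)/def2-SVP in the gas phase and the energies are given in electronic energy, unless something else is named; a barrier is counted from the separated molecules. Partner A has the HOMO of partner A at -5.9 eV at B3LYP-D3(BJ)/def2-SVP and the LUMO of partner A at -2.2 eV at B3LYP-D3(BJ)/def2-SVP. Partner B has the HOMO of partner B at -7.3 eV at B3LYP-D3(BJ)/def2-SVP and the LUMO of partner B at 1.3 eV at B3LYP-D3(BJ)/def2-SVP. The gap from the HOMO of partner B to the LUMO of partner A at B3LYP-D3(BJ)/def2-SVP, 5.1 eV, is smaller than the gap from the HOMO of partner A to the LUMO of partner B at B3LYP-D3(BJ)/def2-SVP, 7.3 eV. Reaching the saddle geometry costs energy on both sides: the electronic distortion energy of partner B at B3LYP-D3(BJ)/def2-SVP in the gas phase, 8.1 kcal/mol, is smaller than that of partner A, 12.4 kcal/mol. Against that stands an electronic interaction energy of -14.2 kcal/mol between the two distorted partners at the transition state at B3LYP-D3(BJ)/def2-SVP in the gas phase. The overall balance of the step is a -87.5 kcal/mol reaction energy in electronic energy between the separate, relaxed molecules of the two sides at ωB97M-V/def2-TZVP//B3LYP-D3(BJ)/def2-SVP in the gas phase. The height of the climb remains. It comes out first as a 6.2 kcal/mol barrier in electronic energy above the separated molecules at B3LYP-D3(BJ)/def2-SVP in the gas phase. The second figure is an 11.0 kcal/mol barrier in electronic energy above the separated molecules at ωB97M-V/def2-TZVP//B3LYP-D3(BJ)/def2-SVP in the gas phase. The blind forecast of 13.0 kcal/mol for the barrier in electronic energy above the separated molecules at ωB97M-V/def2-TZVP//B3LYP-D3(BJ)/def2-SVP in the gas phase came out 2.0 kcal/mol too high, which counts as a hit.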